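`[CH:8]#[N+:1][NH-:7].CCOC[C:2]#[CH:3]`

A ring of five atoms, C8, N1, N7, C3 and C2, carries the bond changes at the saddle point of the step `[CH:8]#[N+:1][NH-:7].CCOC[C:2]#[CH:3]>>CCOC[c:2]1[cH:8][n:1][nH:7][cH:3]1`. As drawn, from left to right, this step is a 1,3-dipolar cycloaddition of a nitrile imine to an alkyne.

I start by reading the drawing as someone who has to make the compound. In the first molecule, C8 carries one hydrogen and is triple-bonded to N1, which bears the plus charge. N1 is joined to N7, which carries one hydrogen and the minus charge. In the second molecule, `[CH:3]#[C:2]COCC`, C2 and C3 share a triple bond; C2 carries the ethoxymethyl group and C3 carries a hydrogen.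

The two ends of the first molecule meet the two alkyne carbons. Two bonds form, C8-C2 and N7-C3, and the product drawn is a five-membered ring with the ethoxymethyl group on C2. C8-N1 and C2-C3, triple on the left of the drawing, are ring bonds on the right.

Anyone planning this reaction has plain questions. How high is the barrier? What is the reaction energy? And how far do these numbers differ from one level to another?

The saddle point and the minima on both sides were optimised at B3LYP-D3(BJ)/def2-SVP, and the other two levels are single points on those structures. The level is B3LYP-D3(BJ)/def2-SVP in the gas phase, the energies are given in electronic energy and a barrier is counted from the separated molecules, unless something else is named.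

The climb to the saddle point comes out as a barrier of 5.5 kcal/mol at B3LYP-D3(BJ)/def2-SVP in the gas phase, in electronic energy, above the separated molecules. The whole step, from the two molecules to the ring, comes with a reaction energy of -110.6 kcal/mol at B3LYP-D3(BJ)/def2-SVP in the gas phase, in electronic energy, between the separate, relaxed molecules of the two sides.

Next comes the single point with M06-2X/def2-TZVP. The saddle point now carries a barrier of 9.8 kcal/mol at M06-2X/def2-TZVP//B3LYP-D3(BJ)/def2-SVP in the gas phase, in electronic energy, above the separated molecules. For the whole step, the calculation finds a reaction energy of -108.1 kcal/mol at M06-2X/def2-TZVP//B3LYP-D3(BJ)/def2-SVP in the gas phase, in electronic energy, between the separate, relaxed molecules of the two sides. With B3LYP-D3(BJ)/def2-SVP as the reference, M06-2X/def2-TZVP//B3LYP-D3(BJ)/def2-SVP gives a barrier, counted from the separated molecules, that is 4.3 kcal/mol higher, in electronic energy in the gas phase.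

The remaining single point uses ωB97X-D/def2-TZVP. Here the climb comes out as a barrier of 10.2 kcal/mol at ωB97X-D/def2-TZVP//B3LYP-D3(BJ)/def2-SVP in the gas phase, in electronic energy, above the separated molecules. The step as a whole has a reaction energy of -110.9 kcal/mol at ωB97X-D/def2-TZVP//B3LYP-D3(BJ)/def2-SVP in the gas phase, in electronic energy, between the separate, relaxed molecules of the two sides. With B3LYP-D3(BJ)/def2-SVP as the reference, ωB97X-D/def2-TZVP//B3LYP-D3(BJ)/def2-SVP gives a barrier, counted from the separated molecules, that is 4.7 kcal/mol higher, in electronic energy in the gas phase.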